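`CO[C:8]1=[C:3](OC)[C@@H:9](c2ccco2)[C:7]1=O`

The bonds to watch are C7-C9, C7-C8, C3-C9 and C8-C3, all four of them bonds of the ring in the starting material: `CO[C:8]1=[C:3](OC)[C@@H:9](c2ccco2)[C:7]1=O>>CO[C:8](/[C:3](OC)=[CH:9]\c1ccco1)=[C:7]=O`. The step drawn here, read from left to right, is an electrocyclic ring opening of a cyclobutenone to a vinylketene. The starting material, `CO[C:8]1=[C:3](OC)[C@@H:9](c2ccco2)[C:7]1=O`, is a ring of four carbons, running C8, C3, C9, C7 and back to C8. C8 and C3 carry the ring double bond, and each of them bears a methoxy group through its oxygen. C9 is the one saturated ring carbon. It bears a hydrogen and a furan ring, attached through the furan carbon next to the furan oxygen, and it is drawn as a stereocentre. C7 is the ketone carbon: it holds a double bond to oxygen and single bonds to its two ring neighbours, C8 and C9. The ketone carbon therefore has the furan-bearing carbon on one side and a methoxy-bearing alkene carbon on the other. Reactant and product are isomers, with one molecule on each side of the arrow. C7-C9 breaks, and it is the one bond of the four that is lost. C7-C8 rises to a double bond. C3-C9 rises to a double bond. C8-C3 drops to a single bond. The product, `CO[C:8](=[C:7]=O)/[C:3](=[CH:9]\c1ccco1)OC`, is an open chain. Its new feature at one end is the ketene unit, in which C7 bears double bonds to oxygen and to C8, while C8 also bears its methoxy group and the single bond to C3. At the other end stands the new alkene, in which C3 bears its methoxy group and C9 bears the hydrogen and the furan ring. B3LYP-D3(BJ)/def2-SVP for energies, geometries and harmonic frequencies alike, an ideal gas at 298.15 K and 1 atm; in this class one molecule passes through the saddle point, and barriers count from the minimum at the reactant end of the path. From electronic to Gibbs free energy a barrier adds three changes: zero-point energy, thermal enthalpy, and entropy times minus the temperature. In electronic energy 25.5 kcal/mol, in free energy 24.6 kcal/mol: this reaction's correction comes to -0.9 kcal/mol. 96 reactions counted for the class: a median correction of -1.4 kcal/mol, four in five between -2.0 kcal/mol and -1.0 kcal/mol; here it lies over that range. A margin of 0.6 kcal/mol around the electronic barrier less 1.4 kcal/mol took in at least four in five of these reactions: keep it for a further reaction. Here: 24.1 kcal/mol with the median correction, 24.6 kcal/mol by the calculation: 0.5 kcal/mol apart, inside the margin; the margin is the longer of that range's two sides from the median, so a reaction beyond the end nearer the median can still lie inside it.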